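The bonds to make in `CO[C:9](/[CH:8]=[CH:3]/CCC[CH:6]=[CH2:4])=[CH2:5]>>CO[C:9]1=[CH:8][C@H:3]2CCC[C@@H:6]2[CH2:4][CH2:5]1` are C3-C6 and C5-C4, and no bond breaks outright. C3-C8 drops to a single bond, C9-C5 drops to a single bond and C6-C4 drops to a single bond, while C8-C9 rises to a double bond. The carbons C5, C9, C8 and C3 make up the diene, with the methoxy group on C9. C6 and C4 are the two carbons of the terminal double bond, and a chain of three methylene groups ties C6 back to C3. The product `CO[C:9]1=[CH:8][C@H:3]2CCC[C@@H:6]2[CH2:4][CH2:5]1` holds a five-membered ring fused to a six-membered ring, and the methoxy group stays on C9. The step drawn here, read from left to right, is an intramolecular Diels-Alder reaction.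

For a chemist planning this ring closure, the questions are plain. How high is the barrier? How much does that figure depend on the level used, with the structures held fixed? And what is the energy change from start to finish?

The saddle point and the minima on both sides were optimised at B3LYP-D3(BJ)/def2-SVP, and the saddle point has a trans ring fusion. Every other level here is a single point on those same structures. The level is B3LYP-D3(BJ)/def2-SVP in the gas phase, the energies are given in electronic energy and a barrier is counted from the reactant at its lowest located minimum, unless something else is named.

Starting from those structures, the step has to clear a 28.0 kcal/mol barrier at B3LYP-D3(BJ)/def2-SVP in the gas phase, in electronic energy, above the reactant at its lowest located minimum. Now the single points, one by one. The first brings a 32.1 kcal/mol barrier at B3LYP/6-31G(d)//B3LYP-D3(BJ)/def2-SVP in the gas phase, in electronic energy, above the reactant at its lowest located minimum. The second brings a 30.5 kcal/mol barrier at B3LYP-D3(BJ)/def2-TZVP//B3LYP-D3(BJ)/def2-SVP in the gas phase, in electronic energy, above the reactant at its lowest located minimum. The third, on a different functional, brings a 32.9 kcal/mol barrier at ωB97M-V/def2-TZVP//B3LYP-D3(BJ)/def2-SVP in the gas phase, in electronic energy, above the reactant at its lowest located minimum.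

Now the whole step, from the open chain to the fused rings. The optimised structures themselves give a -31.9 kcal/mol reaction energy at B3LYP-D3(BJ)/def2-SVP in the gas phase, in electronic energy, between the reactant and the product, each at its lowest located minimum. The first single point brings a -29.2 kcal/mol reaction energy at B3LYP/6-31G(d)//B3LYP-D3(BJ)/def2-SVP in the gas phase, in electronic energy, between the reactant and the product, each at its lowest located minimum. The second brings a -26.0 kcal/mol reaction energy at B3LYP-D3(BJ)/def2-TZVP//B3LYP-D3(BJ)/def2-SVP in the gas phase, in electronic energy, between the reactant and the product, each at its lowest located minimum. The third brings a -34.9 kcal/mol reaction energy at ωB97M-V/def2-TZVP//B3LYP-D3(BJ)/def2-SVP in the gas phase, in electronic energy, between the reactant and the product, each at its lowest located minimum.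

A chemist reading a barrier from a paper wants one further thing: how far does each single point stand from the level that produced the geometries? Back to the barriers, then, in the same order. For the first single point, with B3LYP-D3(BJ)/def2-SVP as the reference, B3LYP/6-31G(d)//B3LYP-D3(BJ)/def2-SVP gives a barrier, counted from the reactant at its lowest located minimum, that is 4.1 kcal/mol higher, in electronic energy in the gas phase. For the second, with B3LYP-D3(BJ)/def2-SVP as the reference, B3LYP-D3(BJ)/def2-TZVP//B3LYP-D3(BJ)/def2-SVP gives a barrier, counted from the reactant at its lowest located minimum, that is 2.5 kcal/mol higher, in electronic energy in the gas phase. For the third, with B3LYP-D3(BJ)/def2-SVP as the reference, ωB97M-V/def2-TZVP//B3LYP-D3(BJ)/def2-SVP gives a barrier, counted from the reactant at its lowest located minimum, that is 4.9 kcal/mol higher, in electronic energy in the gas phase.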